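Question: for the ring opening `C[C:4]1([OH:6])OC[C:2](=O)[NH:8]1>>[H]/[N:8]=[C:4](\C)OC[C:2](=O)[OH:6]`, what did a forecast made from the structures alone say about the barrier, the breaking bonds and the transition state, and what does the calculation give?

The forecaster pictured a four-centred shift in which O6 would bridge C4 and C2 while N8 would still bridge them too. The forecaster reasoned that such a transfer has no proton relay and no outside helper, and it reasoned that the orbital overlap would be poor. On these reasons the barrier was expected to be high. For the two breaking bonds the forecaster argued differently. The forecaster held that N8-C2 is a strong amide bond with partial double character, so its breaking should be costly. The forecaster judged that C4-O6 would stretch more readily, and it thought that the lone pairs of the ring oxygen and of N8 would push on C4. The forecaster therefore pictured C4-O6 as quite stretched, and it pictured N8-C2 as stretched to a lesser degree. With C2-O6 expected to be partly made, the forecaster concluded that the transition state would be central.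

What the drawn structures say can be set down plainly. The reactant `C[C:4]1([OH:6])[NH:8][C:2](=O)CO1` is a five-membered ring. C4 carries a methyl group and the hydroxyl oxygen O6, and it stands between the ring oxygen and N8. C2 is the carbonyl carbon next to N8. The product `[H]/[N:8]=[C:4](\C)OC[C:2](=O)[OH:6]` is an open chain with a carboxylic acid group at C2. Between the two pictures C2-O6 forms, N8-C2 breaks and C4-O6 breaks. C4-N8 rises to a double bond. The hydrogen on O6 and the hydrogen on N8 are found on the same atoms in both pictures. The reacting atoms C4, O6, C2 and N8 form a ring of four atoms at the transition state.

Now the geometry of the saddle point. The calculation gives C2-O6 at 2.03 Å and N8-C2 at 1.51 Å and C4-O6 at 2.20 Å at the transition state.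

How far has each bond come? A word on the measures is needed here: the bond orders are of Wiberg's kind, in the IAO basis and the charges are IAO charges, at B3LYP-D3(BJ)/def2-SVP on the data set's geometries. The calculation gives C2-O6 with a bond order of 0.33 at the transition state, N8-C2 with a bond order of 0.83 and C4-O6 with a bond order of 0.22. The fourth bond of the ring appears as C4-N8 with a bond order of 1.35. On the two breaking bonds side by side: the bond order of C4-O6 at the transition state, 0.22, is smaller than that of N8-C2, 0.83. In shares of the change: C4-O6 has made 77% of its change in bond order at the transition state, and N8-C2 has made 32% of its change in bond order. For the new bond, C2-O6 has made 30% of its change in bond order. As an average, the three forming and breaking bonds have made 46% of their change in bond order on average. The charges the calculation gives are a charge of -0.81 e on O6 and a charge of 0.48 e on C4.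

The remaining question is how high the saddle point stands. On the convention: energies are given in electronic energy at B3LYP-D3/TZVP in the gas phase, unless something else is named, and a barrier is counted from the reactant as the data set optimised it on its own. The energies are the RGD1 data set's own, at B3LYP-D3/TZVP; the set assigned the saddle point to this reaction with a trained classifier and reports no path followed from it at a DFT level; bond orders and charges are ours, at B3LYP-D3(BJ)/def2-SVP on the data set's geometries. The calculation gives a 52.2 kcal/mol barrier in electronic energy at B3LYP-D3/TZVP in the gas phase (above the reactant as the data set optimised it on its own). Between the two sides it gives a reaction energy of 6.5 kcal/mol in electronic energy at B3LYP-D3/TZVP in the gas phase (between the molecules of the two sides, each as the data set optimised it on its own). For the back reaction it gives a reverse barrier of 45.6 kcal/mol in electronic energy at B3LYP-D3/TZVP in the gas phase (above the product as the data set optimised it on its own).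

The verdicts come item by item. On the height: the blind forecast of 42.0 kcal/mol for the barrier in electronic energy at B3LYP-D3/TZVP in the gas phase (above the reactant as the data set optimised it on its own) came out 10.2 kcal/mol too low. On the amide bond: the blind forecast of 1.75 Å for N8-C2 at the transition state came out 0.24 Å too long. On the bond from C4 to the hydroxyl oxygen: the forecast of 1.95 Å for C4-O6 came out 0.25 Å too short. On the position of the saddle point: the blind forecast that the transition state would be central holds: the transition state is central.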